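Question: for the step `CC(=O)OC[C:7]1=[C:9](C)[CH2:2][S@:1](=O)[O:3][CH2:5]1>>CC(=O)OC[C:7]([C:9](C)=[CH2:2])=[CH2:5].O=[S:1]=[O:3]`, how high is the barrier, and how far do the numbers differ between the levels of theory applied to one set of optimised structures?

Two bonds have to break, C2-S1 and C5-O3. The remaining changes lie in bonds already present: C2-C9 rises to a double bond, C7-C5 rises to a double bond, C9-C7 drops to a single bond, and O3-S1 rises to a double bond. The reactant as drawn holds a ring of six atoms, running C7, C9, C2, S1, O3, C5 and back to C7. C7 carries a methylene that bears the acetate ester group, C9 carries a methyl group, and S1 carries a second oxygen outside the ring. Opening the ring at the two breaking bonds frees sulfur dioxide, built from S1, O3 and that second oxygen, and leaves C2 and C5 as the methylene ends of the diene. As drawn, from left to right, this step is a retro-hetero-Diels-Alder loss of sulfur dioxide from a sultine to a diene.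

The saddle point and the minima on both sides were optimised at B3LYP-D3(BJ)/def2-SVP. The two other levels, M06-2X/6-31G(d) and ωB97X-D/def2-SVP, are single points on those structures. At this saddle point the reacting atoms form a ring of six atoms, and the shape is exo. How high does the saddle point lie at the level of the optimisation? What do the two single points give for it? And what separates each of them from the optimisation's own level?

Unless something else is named, barriers are counted from the reactant at its lowest located minimum and given in electronic energy, in the gas phase, at B3LYP-D3(BJ)/def2-SVP. The loss of sulfur dioxide faces a barrier of 19.9 kcal/mol in electronic energy above the reactant at its lowest located minimum at B3LYP-D3(BJ)/def2-SVP in the gas phase. The first single point on these structures gives a barrier of 28.8 kcal/mol in electronic energy above the reactant at its lowest located minimum at M06-2X/6-31G(d)//B3LYP-D3(BJ)/def2-SVP in the gas phase. The second gives a barrier of 28.1 kcal/mol in electronic energy above the reactant at its lowest located minimum at ωB97X-D/def2-SVP//B3LYP-D3(BJ)/def2-SVP in the gas phase.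

Now the two ends of the step, the sultine on one side and the diene with sulfur dioxide on the other. The optimised minima give a reaction energy of 17.7 kcal/mol in electronic energy between the separate, relaxed molecules of the two sides at B3LYP-D3(BJ)/def2-SVP in the gas phase. The first single point gives a reaction energy of 20.9 kcal/mol in electronic energy between the separate, relaxed molecules of the two sides at M06-2X/6-31G(d)//B3LYP-D3(BJ)/def2-SVP in the gas phase. The second gives a reaction energy of 18.9 kcal/mol in electronic energy between the separate, relaxed molecules of the two sides at ωB97X-D/def2-SVP//B3LYP-D3(BJ)/def2-SVP in the gas phase.

What remains is the distance of each single point from the optimisation's own level, taken in the same order. With B3LYP-D3(BJ)/def2-SVP as the reference, M06-2X/6-31G(d)//B3LYP-D3(BJ)/def2-SVP gives a barrier, counted from the reactant at its lowest located minimum, that is 8.9 kcal/mol higher, in electronic energy in the gas phase. Next, with B3LYP-D3(BJ)/def2-SVP as the reference, ωB97X-D/def2-SVP//B3LYP-D3(BJ)/def2-SVP gives a barrier, counted from the reactant at its lowest located minimum, that is 8.2 kcal/mol higher, in electronic energy in the gas phase. Outside that comparison, ωB97M-V/def2-TZVP, which benchmarks usually find more accurate, gives this step a barrier of 24.9 kcal/mol and a reaction energy of +9.8 kcal/mol on the same geometries.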